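Start with what the drawing of `C[CH:1]=O.C=[C:6](C)[NH2:8]>>C=[C:6](C)[C:1](C)=O.[NH3:8]` puts on the reacting atoms. The aldehyde `C[CH:1]=O` has its carbonyl carbon C1 bearing a methyl group, a doubly bonded oxygen and the aldehyde hydrogen H1. The enamine `C=[C:6](C)[NH2:8]` has its inner alkene carbon C6 bearing a methyl group, a methylene end through a double bond, and the amino group, whose nitrogen is N8. As drawn, N8 carries two hydrogens and C6 carries none. The steps classed with this one are steps that start from two molecules, taken from a public data set and computed anew; they share one pattern of bonds with it: a carbon-carbon bond forms, a hydrogen-nitrogen bond forms, a carbon-hydrogen bond breaks and a carbon-nitrogen bond breaks. The class takes in which changing bonds share an atom and leaves out all else in a structure; in size the members go up to 10 non-hydrogen atoms. On the enamine side, C6-N8 breaks, so the amino group comes off the alkene carbon. On the aldehyde side, C1-H1 breaks, so C1 is left without hydrogen. C6-C1 forms between the aldehyde carbon and the alkene carbon, and N8-H1 forms between the amino nitrogen and the former aldehyde hydrogen. At the saddle point C1, H1, N8 and C6 form a ring of four atoms. The new carbon-carbon bond makes the ketone `C=[C:6](C)[C:1](C)=O`, with C1 now bearing the alkene carbon C6 where H1 stood, and the new bond N8-H1 makes ammonia `[NH3:8]`, with N8 now bearing three hydrogens. Counted from the separated molecules: electronic energies, gas phase, geometries from B3LYP-D3(BJ)/def2-SVP throughout. The barrier of this step: 75.9 kcal/mol at M06-2X/def2-TZVP; 76.0 kcal/mol at ωB97M-V/def2-TZVP; the move, +0.1 kcal/mol. Of its class 130 steps are computed alike: for them that move has a median of 0.0 kcal/mol, and eight of ten lie between -0.9 kcal/mol and +0.5 kcal/mol: this step lies inside that span. A small median move, 0.0 kcal/mol: the allowance is what to mind; for a next step computed alike expect the barrier at ωB97M-V/def2-TZVP within 0.9 kcal/mol of its barrier at M06-2X/def2-TZVP plus the class's median: of the steps counted, eight of ten or more bear that out. This step itself: 75.9 kcal/mol at M06-2X/def2-TZVP against 76.0 kcal/mol at ωB97M-V/def2-TZVP, 0.1 kcal/mol apart; with the median added 75.9 kcal/mol, 0.1 kcal/mol apart: within the allowance. This step is one of the 130 steps counted.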